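The groups at the reacting atoms can be read from the reaction as drawn, `C1CC1[NH2+:8][BH3-:9].COC[N:6]=[CH2:7]>>C1CC1[NH:8][BH2:9].COC[NH:6][CH3:7]`: a three-membered cyclopropyl ring sits on N8, and a methoxymethyl group sits on N6, joined to it through a methylene carbon.

The step drawn here, read from left to right, is a transfer of two hydrogens from an amine borane to an imine.

On the left, the amine borane `[BH3-:9][NH2+:8]C1CC1` has its nitrogen N8 bonded to the boron atom B9. N8 carries H8 and one further hydrogen and has a formal positive charge, giving it four bonded atoms. B9 carries H9 and two further hydrogens and has a formal negative charge, also with four bonded atoms. The imine `[CH2:7]=[N:6]COC` has a methylene end, C7, double-bonded to N6.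

On the right, `[BH2:9][NH:8]C1CC1` is a neutral molecule in which N8 and B9 each have three bonded atoms: N8 bears one hydrogen and B9 bears two. The other product, `[CH3:7][NH:6]COC`, is an amine in which N6 bears the former H8 and C7 is a methyl carbon with the former H9 among its three hydrogens.

New on the product side are H8-N6 and H9-C7; gone are H8-N8 and B9-H9. H8 passes from N8 to N6, and H9 passes from B9 to C7. C7-N6 drops to a single bond.

One set of geometries, optimised at B3LYP-D3(BJ)/def2-SVP, serves both levels; electronic energies in the gas phase are used throughout; each reaction energy is taken between the separate, relaxed molecules of the two sides. From M06-2X/def2-TZVP to ωB97M-V/def2-TZVP this step's reaction energy goes from -32.6 kcal/mol to -31.7 kcal/mol, a shift of +0.9 kcal/mol. For this class (127 counted steps), the shift has a median of +1.2 kcal/mol, eight of ten from +0.8 kcal/mol to +1.6 kcal/mol; this step, one of those counted, lies inside that span. On a further step of the class, add 1.2 kcal/mol to the value at M06-2X/def2-TZVP, and the result estimates its reaction energy at ωB97M-V/def2-TZVP, usually to within 0.4 kcal/mol (how far the span above reaches from its median); such a margin covers the move from one level to the other and says nothing of the error left at the second. Applied to this step, the rule turns -32.6 kcal/mol into -31.4 kcal/mol (plus 1.2 kcal/mol), against -31.7 kcal/mol at ωB97M-V/def2-TZVP, a gap of 0.3 kcal/mol, inside the margin.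

How often such an estimate holds was counted on some computed cases of the class; for further cases it may hold less often.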